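`[Cl:6][C:7][Cl:4].CC(C)(c1ccc(Br)cc1)[C:2]#[CH:3]>>CC(C)(c1ccc(Br)cc1)[C:2]1=[CH:3][C:7]1([Cl:6])[Cl:4]`

`[Cl:6][C:7][Cl:4].CC(C)(C1CCC1)[C:2]#[CH:3]>>CC(C)(C1CCC1)[C:2]1=[CH:3][C:7]1([Cl:6])[Cl:4]`

The two reactions shown share their class: either one, taken from left to right as drawn, is an addition of a singlet carbene to an alkyne (a cyclopropene forms).

The single change between the two reactions is one group: the 4-bromophenyl member has a 4-bromophenyl group where the cyclobutyl member has a cyclobutyl group. On the left-hand side of each reaction stand two separate molecules. One is the carbene, in which C7 carries two chlorine atoms. The other is a terminal alkyne, with C3 as its end carbon, bearing hydrogen, and C2 as its inner carbon. C2 is bonded to a saturated carbon that carries two methyl groups and the varied group. On the right-hand side of each reaction stands one molecule, which contains a three-membered ring. The right-hand side has two bonds that the left-hand side lacks, C7-C3 and C7-C2, and these make C7, C3 and C2 the atoms of that ring. The link between C3 and C2 is a triple bond on the left and a double bond on the right, and no pair of bonded atoms is separated. The varied group is bonded to the saturated carbon, which is itself next to C2: one atom stands between the group and C2, on each side of each reaction.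

The reaction energies compared are electronic ones, from the single level B3LYP-D3(BJ)/def2-SVP; either member's reaction energy is a difference between the separate, relaxed molecules of the two sides: right-hand side less left-hand side; in the solvent model no structure is relaxed again: reactants and products stand as optimised in the gas phase; lower means more negative or less positive, and a lower member is named only where the two differ by more than 1.0 kcal/mol.

The 4-bromophenyl member's reaction energy in the gas phase amounts to -74.1 kcal/mol, the cyclobutyl member's to -75.7 kcal/mol, so that the cyclobutyl member lies 1.6 kcal/mol lower.

The reaction energies in a conductor-like polarizable continuum model of toluene are -74.0 kcal/mol (the 4-bromophenyl member) and -75.3 kcal/mol (the cyclobutyl member); the difference comes to 1.3 kcal/mol, and the lower value belongs to the cyclobutyl member.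

On paper, the cyclobutyl member's reaction forwards and the 4-bromophenyl member's backwards add up to an exchange, whose energy is the cyclobutyl member's reaction energy less the 4-bromophenyl member's.

Between the gas phase and the conductor-like model of toluene the shifts in reaction energy are +0.1 kcal/mol for the 4-bromophenyl member, +0.4 kcal/mol for the cyclobutyl member; with its sign, the difference is -1.6 kcal/mol before and -1.3 kcal/mol after the change, 0.3 kcal/mol apart.

Within the class (177 counted pairs from 135 reactions), a pair's difference changes by a median of 0.2 kcal/mol, against 0.3 kcal/mol for a reaction energy alone, both as sizes; in eight pairs out of ten the change is 0.4 kcal/mol or less; 79 pairs can be ranked in the gas phase, and in the conductor-like model of toluene the ranking is unchanged in 72, reversed in none and lost, as too close, in 7; that count includes this pair.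

If a further pair from the class is to be judged, take the difference in the conductor-like model of toluene to be its value in the gas phase: within 0.4 kcal/mol of that value eight times out of ten; the ranking is kept in 72 of 79 ranked pairs; one reaction energy alone shifts by 0.3 kcal/mol in the median, more than the 0.2 kcal/mol of a difference but short of double; the accuracy of the continuum model is not what these counts test.

In this pair the difference changes by 0.3 kcal/mol, within the rule's 0.4 kcal/mol; the cyclobutyl member stays the lower member, in the gas phase and in the conductor-like model of toluene.

How often such an estimate holds was counted on some computed cases of the class; for further cases it may hold less often.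

B3LYP-D3(BJ)/def2-SVP puts the gas-phase reaction energies too low: on the same geometries ωB97M-V/def2-TZVP gives -67.9 kcal/mol for the 4-bromophenyl member and -68.6 kcal/mol for the cyclobutyl member.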